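Start at the reactant end of the path, with two molecules on the left of the arrow: `O=S(=O)(c1ccccc1)[CH:6]=[N+:1]=[N-:2]` and `c1coc([C:7]#[CH:5])n1`. On the right you find one molecule, `O=S(=O)(c1ccccc1)[C@@H:6]1[N:1]=[N:2][CH:5]=[C:7]1c1ncco1`. As drawn, from left to right, this step is a 1,3-dipolar cycloaddition of a diazo compound to an alkyne.

Take the left side atom by atom, and keep the labels in front of you. In the diazo compound, C6 carries a hydrogen and the phenylsulfonyl group, and it is double-bonded to N1. N1 has the formal plus charge and is double-bonded to N2, which has the formal minus charge. So you have a chain of three atoms, with a carbon at one end and a nitrogen at the other. In the alkyne, C7 carries the oxazole ring, C5 carries a hydrogen, and a triple bond joins the two.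

Now trace the right side. Walk from C6 to N1, on to N2, across to C5, over to C7 and back to C6: you have gone round a ring of five atoms. Two bonds form, C6-C7 and N2-C5. C6-N1 drops to a single bond. C7-C5 is drawn as a double bond there, where the left side has a triple bond. The formal charges are gone on the right. The phenylsulfonyl group and a hydrogen stay on C6, the oxazole ring stays on C7, and the hydrogen stays on C5.

You now have what the drawing can give you, and the rest comes from the calculation. What follows is electronic energy at B3LYP-D3(BJ)/def2-SVP in the gas phase wherever nothing else is named, with each barrier counted from the complex of the two partners. Also, the bond orders are of Wiberg's kind, in the IAO basis.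

Turn to the two pairs of atoms that have to join, C6 with C7 and N2 with C5. How far apart do you find them on the climb? At 2% of the stretch of the path in which the bonds change the electronic energy at B3LYP-D3(BJ)/def2-SVP in the gas phase is 12.0 kcal/mol above the complex of the two partners, with C6-C7 at 2.60 Å (bond order 0.06), N2-C5 at 2.60 Å (0.06).

How high is the barrier? The calculation gives a 19.6 kcal/mol barrier in electronic energy above the complex of the two partners at B3LYP-D3(BJ)/def2-SVP in the gas phase, and beside it stands a 22.1 kcal/mol barrier in electronic energy above the complex of the two partners at ωB97M-V/def2-TZVP//B3LYP-D3(BJ)/def2-SVP in the gas phase.

Where does the transition state lie? The transition state comes at 34% of the stretch of the path in which the bonds change. Judged by how far the bond changes have come, the transition state is early. The path runs in one stage.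

Come back to C6-C7 and N2-C5. What do you find for these two bonds at the transition state? At 34% of the stretch of the path in which the bonds change the electronic energy at B3LYP-D3(BJ)/def2-SVP in the gas phase is 19.6 kcal/mol above the complex of the two partners, with C6-C7 at 2.23 Å (bond order 0.31), N2-C5 at 2.27 Å (0.28).

The point at 34% of that stretch is not the path's end: its energy stands 66.9 kcal/mol above the minimum at the product end of the path. The step has a reaction energy in electronic energy between the minima at the two ends of the path at B3LYP-D3(BJ)/def2-SVP in the gas phase that comes to -47.3 kcal/mol.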